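`[CH2:2]1[CH2:3][C@H:6]([c:7]2ccc(Cl)cc2)[CH2:1][CH2:8][C@H:5]1[C:4](=[O:9])Nc1ncc(O)cc1`

Start with the rings: a hydroxypyridine, a cyclohexane and a chlorobenzene ring, strung in a line. The amide nitrogen sits on a pyridine carbon beside the ring nitrogen, the amide carbonyl carbon C4 sits on C5 of the cyclohexane, and the chlorophenyl ring hangs through C7 from C6, straight across the cyclohexane from C5. Here it is: `[CH2:2]1[CH2:3][C@H:6]([c:7]2ccc(Cl)cc2)[CH2:1][CH2:8][C@H:5]1[C:4](=[O:9])Nc1ncc(O)cc1`

The moving part is the cyclohexane itself, C5-C2-C3-C6-C1-C8, with everything else riding along on it. The motion is a cyclohexane ring moving out of its chair. The chair is the one in which C4 on C5 is equatorial and C7 on C6 is equatorial. The neural network potential OrbMol v2 supplied energies and coordinates.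

The forecaster saw both ring substituents, C4 on C5 and C7 on C6, sitting equatorial as a trans pair, and reasoned that this chair had no axial crowding to relieve. Leaving it ought to cost about what the bare ring pays, and that parent behaviour became the baseline. The key passage was taken to be the half-chair-like one, where most of the ring atoms approach coplanarity and torsional eclipsing peaks. C4 and C7 were both flat, trigonal carbons able to rotate away from their neighbours, so each earned only a small penalty and the barrier went up just a touch. In the twist-boat the pair was pictured staying roughly pseudo-equatorial, with neither group forced into a flagpole site, which left the end point near the parent value. The hydroxypyridine and the chlorine were written off as spectators, with the amide staying planar and too far from the aryl ring for any internal hydrogen bond or attractive contact across the ring.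

Now the calculation. The potential imitates ωB97M-V/def2-TZVPD. A chair stands at the start and a twist-boat at the end. The ring's puckering amplitude moves from 0.58 Å through 0.58 Å at the top to 0.77 Å. The group joined through C4-C5 turns as well. Values are gas-phase electronic energy, counted from the starting minimum, unless noted. The ring has to pay a barrier of 11.0 kcal/mol in electronic energy. The path began from one initial conformer. On the barrier in electronic energy the forecaster offered 10.9 kcal/mol, which is 0.1 kcal/mol too low. With vibrations counted in, the step carries a barrier of 11.5 kcal/mol in free energy at 298 K, low modes after Grimme. The second minimum sits 4.4 kcal/mol above the first in electronic energy. The guess of 6.0 kcal/mol for the end minus the start in electronic energy proved 1.6 kcal/mol too high. The free energy of the step at 298 K comes to 4.9 kcal/mol. The ring then faces a return barrier of 6.6 kcal/mol in electronic energy. Other ways out of this chair, and the other chair, were not computed.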